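Note to self, the step to keep in mind: `CC(=O)/[CH:5]=[N+:4](\C)[CH2-:2].CO[C:1](C)=[CH2:9]>>CO[C@@:1]1(C)[C@@H:5](C(C)=O)[N:4](C)[CH2:2][CH2:9]1`. The forecaster thought that the two carbon ends around N4 would differ strongly. As drawn, from left to right, this step is a 1,3-dipolar cycloaddition of an azomethine ylide to an alkene. Partner A is `[CH2-:2]/[N+:4](C)=[CH:5]/C(C)=O`, which bears C2, N4 and C5, and partner B is `[CH2:9]=[C:1](C)OC`, which bears C1 and C9. As drawn, N4 carries the formal positive charge and C2 the formal negative charge. C2 is a bare methylene, and C5 bears the acetyl group. On the other molecule, C9 is a terminal methylene and C1 bears a methyl and a methoxy group. Two bonds form, C5-C1 and C2-C9, and nothing is drawn as breaking. The product is a five-membered ring with one nitrogen in it, now a neutral tertiary amine.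

The forecaster reasoned that the bare methylene at C2 would be the most nucleophilic site of partner A, which is probably mistaken, as the enolate-like C5 is the likelier nucleophilic end of such an ylide. On the same probably mistaken view, it thought that the acetyl group would make C5 the less nucleophilic end. The forecaster expected C2 to reach toward the open terminal carbon C9 and to get much further than C5 gets toward C1. It argued that C1 would hang back behind its methyl and methoxy groups. The C2-C9 distance should sit near a typical forming carbon-carbon distance, and the C5-C1 distance should be considerably longer. The forecaster reasoned that the acetyl group would stabilize the ylide and that the alkene would give an imperfect orbital match. It expected a moderate barrier on that account. The forecaster also expected an early transition state with both bonds still long.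

Now the calculation, starting with the distances at the exo transition state, in which the acetyl carbonyl group is s-cis to the reacting C5-N4 double bond. Endo and exo go by the alkene's methyl group here, and not by its ether group. The methylene pair comes out with C2-C9 measuring 2.14 Å at the transition state. The forecast of 2.15 Å for C2-C9 proved 0.01 Å too long, which counts as a hit. On the acetyl side the optimised structure has C5-C1 measuring 2.69 Å. The forecast of 2.60 Å for C5-C1 proved 0.09 Å too short, which counts as a hit. For scale, the closed ring has C5-C1 measuring 1.59 Å at the product end of the path and C2-C9 measuring 1.55 Å.

Distances alone leave open how far each bond has come, so bond orders are the next thing to look at. Charges are IAO charges and bond orders are Wiberg bond orders in the IAO basis, at B3LYP-D3(BJ)/def2-SVP. The new bonds stand at a C2-C9 bond order of 0.41 at the transition state and a C5-C1 bond order of 0.19. The bonds of the two partners show a C1-C9 bond order of 1.47 and a C2-N4 bond order of 1.35. Along the path C2-C9 changes before C5-C1. The pair comes with a synchronicity of 0.66 at the transition state. C2-C9 stands at 42% of its change in bond order at the transition state, and C5-C1 stands at 21% of its change in bond order. On average the two forming bonds stand at 31% of their change in bond order. The blind forecast that the transition state would be early holds: the saddle point is early. As for the route, the path has a single stage.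

Charge flow is worth a line. Partner B has given up 0.06 e of charge at the transition state, and partner A has taken up 0.06 e of charge at the transition state. For the frontier orbitals, the gap from the HOMO of partner A to the LUMO of partner B at B3LYP-D3(BJ)/def2-SVP, 6.0 eV, is larger than the gap from the HOMO of partner B to the LUMO of partner A at B3LYP-D3(BJ)/def2-SVP, 4.5 eV.

Last come the energies. Unless something else is named, an energy here is an electronic energy at ωB97M-V/def2-TZVP on geometries from B3LYP-D3(BJ)/def2-SVP in the gas phase and a barrier is counted from the complex of the two partners. The step as a whole comes with a reaction energy that comes to -41.2 kcal/mol between the minima at the two ends of the path, in electronic energy at ωB97M-V/def2-TZVP//B3LYP-D3(BJ)/def2-SVP in the gas phase. Now the climb itself, across the functionals. With the saddle point and the minima on both sides kept as optimised at B3LYP-D3(BJ)/def2-SVP, the barrier in electronic energy above the complex of the two partners in the gas phase comes to 10.9 kcal/mol at B3LYP-D3(BJ)/def2-SVP, 9.0 kcal/mol at PBE0-D3(BJ)/def2-SVP, 12.7 kcal/mol at ωB97X-D/6-311+G(d,p), 12.5 kcal/mol at ωB97X-D/def2-SVP and 13.9 kcal/mol at ωB97M-V/def2-TZVP. The blind forecast of 14.0 kcal/mol for the barrier in electronic energy above the complex of the two partners at ωB97M-V/def2-TZVP//B3LYP-D3(BJ)/def2-SVP in the gas phase proved 0.1 kcal/mol too high, which counts as a hit.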